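I stand where the forecaster stood, with the structures alone: `C(/c1ccc(cc1)/[CH:2]=[NH+:1]/c1ccc(OC)cc1)=C1\C(=O)Nc2cc(Cl)ccc12.c1[cH:5][c:8](C)[nH:9]c1.c1cc(OP(Oc2ccccc2)(=O)[O-])ccc1>>[NH+:9]1=[C:8]([C@@H:5]([C@@H:2]([NH:1]c2ccc(cc2)OC)c2ccc(cc2)/C=C2/C(Nc3c2ccc(c3)Cl)=O)C=C1)C.c1ccc(cc1)OP(=O)([O-])Oc1ccccc1`. The forecaster thought first of a ring carbon of the pyrrole attacking the electrophilic carbon of a protonated imine, with the phosphate anion bound as a counterion. As drawn, the step is an addition of an indole or pyrrole to an iminium ion, with a phosphate beside both.

I read the drawing next. C2-C5 is the new bond. N1-C2 becomes a single bond. C5-C8 becomes single. C8-N9 rises to a double bond. C5 is bonded to C8, and a methyl group stands on C8. The formal positive charge stands on N1 on the left and on N9 on the right. The diphenyl phosphate is the same on both sides. I commit to that reading.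

Now the forecaster's estimate of the height. The forecaster reasoned that attack at C5 would dearomatise the ring. It argued that the methyl group on C8 should stabilise the charge developing on C8 and N9. The forecaster judged the phosphate to be the most important factor. The anion would hold the N1 proton in a tight ion pair that should reduce the electrophilicity of C2. The forecaster assumed a well-bound reactant pair. It reasoned that charge must move away from the anion's best binding site. The forecaster thought the N9 proton could also bind to the phosphate, and it expected this bridge to lower the cost. The forecaster concluded that the barrier would exceed that of an unpaired iminium.

For the new bond, the forecaster pictured a fairly late transition state, but it reasoned that bonding to a cationic centre would begin at long range.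

Now I need the calculation. The neural network potential OrbMol v2 gave both geometries and energies. Gas-phase electronic energy is meant, measured from the minimum on the reactant side, where nothing else is named; at the reactant end the molecules form one complex.

How high is the step? The calculation arrives at a barrier of 20.5 kcal/mol. The blind guess of 13.0 kcal/mol for the barrier lay 7.5 kcal/mol too low. For the step as a whole, I note a reaction energy that comes to 16.3 kcal/mol from the first minimum to the last, the products lying together as an ion pair. A single starting conformer stands behind the barrier.

I turn to the saddle point itself. Bond orders are Wiberg's, computed with GFN2-xTB. The new bond and the old imine bond come first: the structure has a C2-C5 bond order of 0.49 at the saddle and an N1-C2 bond order of 1.26. In the ring it has a C5-C8 bond order of 1.18 and a C8-N9 bond order of 1.45.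

Last, the distance. The product has C2-C5 of length 1.62 Å at the product end of the path. The optimised saddle point has C2-C5 at 1.94 Å in the transition structure. The guess of 2.08 Å for C2-C5 lay 0.14 Å too long. The potential was trained to match ωB97M-V with def2-TZVPD. The energy of the saddle point was raised by four tenths of a kcal/mol, a correction fitted to DFT on similar steps.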